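`Brc1ccc(/[CH:9]=[CH:1]/[CH2:8][B:3]2OCCO2)cc1>>Brc1ccc([C@H:9]([CH:1]=[CH2:8])[B:3]2OCCO2)cc1`

`N#Cc1ccc(/[CH:9]=[CH:1]/[CH2:8][B:3]2OCCO2)cc1>>N#Cc1ccc([C@@H:9]([CH:1]=[CH2:8])[B:3]2OCCO2)cc1`

Taken from left to right as drawn, each of the two reactions is a 1,3-borotropic shift of an allylboron compound.

One group separates the two reactions: the aryl group on C9, a 4-bromophenyl ring in the 4-bromophenyl member and a 4-cyanophenyl ring in the 4-cyanophenyl member. Note for later: the swap inside that ring is a bromine atom for a cyano group. Left-hand side, in both members: the aryl ring sits on C9, C9 is double-bonded to C1, C1 is single-bonded to C8, and C8 is a methylene carbon holding B3, the boron of a ring with two oxygens. Right-hand side, in both members: B3 sits on C9, so C9 carries the aryl ring, B3, its hydrogen and a vinyl group, and C8 is the methylene end of that vinyl group, with no boron on it. The new bond is B3-C9; B3-C8 is lost. C1-C9 drops to a single bond and C8-C1 rises to a double bond. The aryl group stands directly on C9 on both sides, so it sits on an atom whose bonds change. The bromine atom or the cyano group is further off, on both sides: it stands on the ring carbon opposite the one bonded to C9.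

The structures of reactants and products were optimised once, at B3LYP-D3(BJ)/def2-SVP, and their harmonic frequencies come from that level too; right-hand side less left-hand side, taken between the reactant and the product, each at its lowest located minimum: that is either member's reaction energy; which member has the lower, that is the more negative, reaction energy is said only for differences above 1.0 kcal/mol; the level B3LYP-D3(BJ)/def2-SVP and the gas phase are common to the four reaction energies; free energy is meant at 298.15 K, with each molecule as an ideal gas at 1 atm.

In electronic energy the 4-bromophenyl member shows a reaction energy of 6.1 kcal/mol, the 4-cyanophenyl member one of 6.3 kcal/mol, 0.2 kcal/mol from each other: no lower member is named.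

In free energy the reaction energy of the 4-bromophenyl member is 5.7 kcal/mol and that of the 4-cyanophenyl member 6.9 kcal/mol; the two differ by 1.2 kcal/mol, with the 4-bromophenyl member the lower.

The difference, the 4-cyanophenyl member's reaction energy less the 4-bromophenyl member's, is what a formal exchange would cost or give: the 4-cyanophenyl member's reaction forwards together with the 4-bromophenyl member's backwards.

The 4-bromophenyl member's reaction energy shifts by -0.4 kcal/mol between electronic energy and free energy; the 4-cyanophenyl member's shifts by +0.6 kcal/mol; the difference reads +0.2 kcal/mol in electronic energy and +1.2 kcal/mol in free energy and so changes by 1.0 kcal/mol.

From 89 reactions of this class 88 pairs were formed and counted: a pair's difference changes by a median of 1.5 kcal/mol, against 0.7 kcal/mol for a reaction energy alone, both as sizes; in eight pairs out of ten the change is 2.0 kcal/mol or less; a lower member is named in electronic energy in 69 pairs; in free energy that member stays lower in 63, gives way in none, and the call is too close in 6; the pairs counted for the class include this pair.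

Looking ahead to the next pair of this class, take the difference as it stands in electronic energy and use that value in free energy: eight pairs out of ten stay within 2.0 kcal/mol; of the 69 ranked pairs the ranking survives in 63; single reaction energies are shifted no more than differences in this class: 0.7 kcal/mol against 1.5 kcal/mol in the median; agreement between the two settings is counted; the accuracy of the harmonic treatment is a separate matter.

For this pair the rule is off by 1.0 kcal/mol, a miss within the 2.0 kcal/mol that covers eight pairs in ten; the call is too close in electronic energy; in free energy the lower reaction energy belongs to the 4-bromophenyl member.

How often such an estimate holds was counted on some computed cases of the class; for further cases it may hold less often.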